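The forecaster could see the structures and which bonds change; it could see no energy, no length and no orbital from any calculation. The reaction as drawn is `c1ccc([C:9]2=[CH:2][CH:7]=[CH:3]C2)cc1.FC(F)[CH:5]=[O:6]>>FC(F)[C@H:5]1[C@H:3]2C[C@:9](c3ccccc3)([CH:2]=[CH:7]2)[O:6]1`. As drawn, from left to right, this step is a hetero-Diels-Alder reaction of a diene with a heterodienophile. Partner A is `[CH:7]1=[CH:3]C[C:9](c2ccccc2)=[CH:2]1`, which bears C2, C3, C7 and C9, and partner B is `[O:6]=[CH:5]C(F)F`, which bears C5 and O6. Partner A is a five-membered ring that runs through C9, C2, C7, C3 and a methylene carbon joined back to C9, and C9 bears the phenyl group. Partner B carries the difluoromethyl group on C5. Two bonds form, C3-C5 and C9-O6. C5-O6 drops to a single bond, C3-C7 and C2-C9 drop to single bonds, and C7-C2 rises to a double bond.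

What has to be settled, starting from that drawing? How long is each new bond at the saddle point, where on the path does that saddle point lie, and how high does it stand?

The forecaster reasoned that the difluoromethyl group should pull the accepting orbital of the aldehyde down and that partner A would act as the donor. It reasoned that the phenyl group would build up the donor coefficient at the opposite terminus C3 and that the accepting orbital would be largest at C5. The forecaster concluded that C3 and C5 should bond first and that C3-C5 should be comparatively short at the transition state. The forecaster expected C9-O6 to trail badly because C9 would carry partial positive character steadied by the phenyl ring and oxygen would be the end with the weaker coefficient. It expected C9-O6 to be clearly the longer of the two contacts. The forecaster judged that the transition state should lie early with both bonds only partly formed. The forecaster reasoned that so good an acceptor and a raised donor level should ease the barrier of this uncatalysed thermal step.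

Is there a saddle point at all, and of what kind? The calculation locates one with a single imaginary frequency of 420i cm-1. At that structure the reacting atoms form a ring of six atoms, and the approach is exo. The path runs in one stage.

The first length to ask about is the carbon-carbon one. The optimised structure has a C3-C5 distance of 1.92 Å at the transition state. The forecast of 2.05 Å for C3-C5 was 0.13 Å too long, which counts as a hit. Then comes the carbon-oxygen contact, where the same structure shows a C9-O6 distance of 2.23 Å. The forecast of 2.45 Å for C9-O6 was 0.22 Å too long. For scale, how far do these atoms have to travel? The calculation ends with a C3-C5 distance of 1.56 Å at the product end of the path and a C9-O6 distance of 1.47 Å.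

A distance alone leaves open how much bond is there. By bond order is meant the Wiberg bond order in the IAO basis, at B3LYP-D3(BJ)/def2-SVP. The two new contacts carry a bond order of 0.53 for C3-C5 at the transition state and a bond order of 0.24 for C9-O6. And the bonds inside the partners? The structure holds a bond order of 1.41 for C5-O6, a bond order of 1.48 for C7-C2 and a bond order of 1.30 for C3-C7.

How far along does that place each new bond? C3-C5 has made 55% of its change in bond order, and C9-O6 has made 27% of its change in bond order. The two forming bonds have made 41% of their change in bond order on average. The blind forecast that the transition state would be early does not hold: the saddle point is central. Along the path C9-O6 lags behind C3-C5. In the motion across the saddle point, C3-C5 makes up 80% of the stretching of the two forming bonds in the imaginary mode, and C9-O6 makes up 20% of the stretching of the two forming bonds in the imaginary mode.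

What remains is the price of reaching this structure. Unless something else is named, an energy here is an electronic energy at ωB97M-V/def2-TZVP on geometries from B3LYP-D3(BJ)/def2-SVP in the gas phase and a barrier is counted from the separated molecules. What does each partner pay to take its shape, and what does their contact return? The 19.4 kcal/mol of electronic energy to distort partner A, the 16.9 kcal/mol of electronic energy to distort partner B and the electronic interaction energy of -27.1 kcal/mol between them add up to the barrier of 9.2 kcal/mol in electronic energy above the separated molecules at B3LYP-D3(BJ)/def2-SVP in the gas phase. Across the whole step the calculation has a reaction energy that comes to -17.9 kcal/mol in electronic energy between the separate, relaxed molecules of the two sides at ωB97M-V/def2-TZVP//B3LYP-D3(BJ)/def2-SVP in the gas phase. What does a continuum medium do to the height? Going from the gas phase to the SMD (solvation model based on density) continuum model of toluene at B3LYP-D3(BJ)/def2-SVP, in electronic energy, moves the barrier, counted from the separated molecules, by 0.4 kcal/mol: the two values count as about the same. Going from the gas phase to a conductor-like polarizable continuum model of acetonitrile at B3LYP-D3(BJ)/def2-SVP, in electronic energy, lowers the barrier, counted from the separated molecules, by 1.7 kcal/mol. How high is the barrier, and how much does the reading depend on the method? Level after level on the same structures (the saddle point and the minima on both sides, from B3LYP-D3(BJ)/def2-SVP), the barrier in electronic energy above the separated molecules in the gas phase reads 9.2 kcal/mol at B3LYP-D3(BJ)/def2-SVP, 8.0 kcal/mol at B3LYP-D3(BJ)/6-31G(d), 12.7 kcal/mol at B3LYP-D3(BJ)/def2-TZVP, 15.0 kcal/mol at ωB97X-D/def2-TZVP and 12.7 kcal/mol at ωB97M-V/def2-TZVP. The blind forecast of 17.0 kcal/mol for the barrier in electronic energy above the separated molecules at ωB97M-V/def2-TZVP//B3LYP-D3(BJ)/def2-SVP in the gas phase was 4.3 kcal/mol too high.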